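Notes to self on this one. The forecaster had the structures, the bonds that change, the level and the medium. It had no number from the calculation: no energy, no distance, no bond order. So start where it started, with the drawing: `O=[C:8]1[CH2:5]/[C:4](=C\c2ccoc2)[O:6]1>>O=[C:8]=[O:6].C(c1ccoc1)=[C:4]=[CH2:5]`.

The step drawn here, read from left to right, is a loss of carbon dioxide from a 4-alkylidene beta-lactone to an allene.

Reading the drawing: the reactant is a four-membered lactone with an exocyclic double bond, and that double bond leads to a carbon carrying a furan ring. Going round the ring, C8 is the carbonyl carbon, C5 is the methylene, C4 carries the exocyclic double bond, and O6 closes back to C8. Two bonds break, C5-C8 and O6-C4. C8 leaves with O6 and its carbonyl oxygen as carbon dioxide, so C8-O6 rises to a double bond. C4 and C5 remain in the other fragment, and C5-C4 rises to a double bond. That gives the allene, with the furan-bearing carbon at its far end.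

What would someone with only this drawing say? The forecaster reasoned that positive character at C4 would sit poorly on a vinylic carbon. It reasoned that negative character at C5 would be easier to carry, since it could be relayed through the C4 double bond into the furan. C8 was thought to tolerate acylium-like character with its two oxygens. The forecaster expected C5-C8 to be the longer of the two stretched bonds at the transition state and O6-C4 the shorter. The forecaster pictured both bonds substantially broken and the new pi system only partly formed, so it expected a transition state midway along the path. The forecaster argued that an orbital mismatch across the four ring atoms would cost energy, and it argued that building a cumulene would cost more than building a simple alkene. The forecaster concluded that these two costs would decide the height of the barrier.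

Now the calculation, height of the climb first. Unless something else is named, an energy here is a free energy (harmonic, 1 M) at ωB97M-V/def2-TZVP on geometries from B3LYP-D3(BJ)/def2-SVP in the gas phase, and a barrier is counted from the minimum at the reactant end of the path. For this step the calculation gives a barrier of 47.8 kcal/mol in free energy (harmonic, 1 M) above the minimum at the reactant end of the path at ωB97M-V/def2-TZVP//B3LYP-D3(BJ)/def2-SVP in the gas phase. The blind forecast of 45.0 kcal/mol for the barrier in free energy (harmonic, 1 M) above the minimum at the reactant end of the path at ωB97M-V/def2-TZVP//B3LYP-D3(BJ)/def2-SVP in the gas phase lies 2.8 kcal/mol under the calculated value. The far end of the path comes in with a -8.2 kcal/mol reaction energy in free energy (harmonic, 1 M) between the minima at the two ends of the path at ωB97M-V/def2-TZVP//B3LYP-D3(BJ)/def2-SVP in the gas phase.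

The saddle point carries a single imaginary frequency of 860i cm-1. Next, the two bonds that break. The ring starts with a C5-C8 distance of 1.54 Å at the reactant end of the path, and the saddle point has a C5-C8 distance of 1.82 Å at the transition state. The forecast of 2.10 Å for C5-C8 is 0.28 Å longer than the calculated value. The carbon-oxygen bond of the ring starts with an O6-C4 distance of 1.41 Å at the reactant end of the path and reaches an O6-C4 distance of 2.10 Å at the transition state. The forecast of 1.95 Å for O6-C4 is 0.15 Å shorter than the calculated value and counts as a hit. The forecast that C5-C8 would be the longer of the two bonds at the transition state does not hold: O6-C4 is the longer. Of the stretching of the two breaking bonds in the imaginary mode, C5-C8 makes up 62%.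

Final question: where on the path does the saddle point stand? Bond orders are Wiberg bond orders in the IAO basis and charges are IAO charges, at B3LYP-D3(BJ)/def2-SVP. The transition state shows a C5-C8 bond order of 0.52 at the transition state and an O6-C4 bond order of 0.22. Alongside these stand a C5-C4 bond order of 1.32 and a C8-O6 bond order of 1.49. Along the path the bonds change in one stage. Counted as progress, C5-C8 has made 45% of its change in bond order at the transition state, and O6-C4 has made 78% of its change in bond order. On average the two breaking bonds stand at 61% of their change in bond order. The blind forecast that the transition state would be central does not hold: the transition state is late.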